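What does it take to open the ring in this step: `C[C@H:6]1[C:5](=O)[CH:4]=[C:8]1CC#N>>C/[CH:6]=[C:8](\CC#N)[CH:4]=[C:5]=O`? Begin with the left side, which holds a four-membered ring. C5 carries the carbonyl oxygen, C6 carries a methyl group, C4 and C8 share the ring double bond, and C8 also carries a methylene with a cyano group on it. Now look at the right side: the ring is gone, and C5-C6 breaks. In the drawing, C4-C8 drops to a single bond, C5-C4 rises to a double bond, and C8-C6 rises to a double bond. As drawn, from left to right, this step is an electrocyclic ring opening of a cyclobutenone to a vinylketene.

One convention for what comes: by bond order is meant the Wiberg bond order in the IAO basis, by charge the IAO charge, at B3LYP-D3(BJ)/def2-SVP. You now have several things to ask. How long is C5-C6 at the saddle point, and how far has its bond order moved? What do C5-C4, C8-C6 and C4-C8 look like there? Does charge shift on C5 or C6? Where between the two ends does the saddle point lie?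

Take the breaking bond. The optimised structures give a C5-C6 distance of 1.57 Å at the reactant end of the path and then a C5-C6 distance of 2.09 Å at the transition state. The same saddle point has a C5-C6 bond order of 0.44, and C5-C6 stands at 55% of its change in bond order. And the other three bonds? In the calculation you find a C5-C4 bond order of 1.32, a C8-C6 bond order of 1.31 and a C4-C8 bond order of 1.42.

What about charge? Carbon C5 holds 0.38 e on C5 at the reactant end of the path and then 0.39 e on C5 at the transition state. Its partner C6 holds -0.15 e on C6 at the reactant end of the path and then -0.20 e on C6 at the transition state.

Where does that place the saddle point? Along this path, the transition state is central, and the path has a single stage.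

Now you are ready for the climb. For the energies, the setting, unless another is named: electronic energy, PBE0-D3(BJ)/def2-SVP//B3LYP-D3(BJ)/def2-SVP, the gas phase, with a barrier measured from the reactant at its lowest located minimum. Opening this ring comes with a 28.0 kcal/mol barrier in electronic energy above the reactant at its lowest located minimum at PBE0-D3(BJ)/def2-SVP//B3LYP-D3(BJ)/def2-SVP in the gas phase. And where does the step end? The open chain stands at a reaction energy of 1.4 kcal/mol in electronic energy between the reactant and the product, each at its lowest located minimum at PBE0-D3(BJ)/def2-SVP//B3LYP-D3(BJ)/def2-SVP in the gas phase.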